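`O=[N+]([O-])c1ccc([S-:7])cc1.[CH3:6][Br:9]`

Let us start with what stands on the board. The first partner is a benzene ring with two substituents on opposite ring carbons: a nitro group on one, and on the other a sulfur, S7, which bears a formal negative charge. The only atom bonded to S7 is that ring carbon. The nitro group sits on no reacting atom; its nitrogen is formally positive and one of its oxygens formally negative. The second partner holds a single carbon, C6, and the atoms bonded to C6 are three hydrogens and a bromine, Br9.

Written out with labels, the step runs `O=[N+]([O-])c1ccc([S-:7])cc1.[CH3:6][Br:9]>>O=[N+]([O-])c1ccc([S:7][CH3:6])cc1.[Br-:9]`.

Read across the arrow, the ring and the nitro group are drawn the same on both sides, and the three hydrogens stay on C6. On the right, S7 carries C6 and bears no formal charge, and Br9 stands alone as an anion. So two bonds change: S7-C6 forms and C6-Br9 breaks.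

As drawn, from left to right, this step is a bimolecular nucleophilic substitution of an alkyl halide by an anion.

What we want now is a walk along this step, from the reactant end toward the product end, with these atoms in view. We shall read lengths and bond orders on the way, and the charges are IAO charges and the bond orders are of Wiberg's kind, in the IAO basis. For the energies on the board, here the level is B3LYP-D3(BJ)/ma-def2-SVP (with p functions on hydrogen) in a conductor-like polarizable continuum model of acetonitrile, energies are told in electronic energy and a barrier is measured from the complex of the two partners, save where something else is named; the geometries were optimised in that medium too. The path has a single stage.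

We watch S7-C6 and C6-Br9. 23% of the way along the stretch of the path in which the bonds change, the electronic energy at B3LYP-D3(BJ)/ma-def2-SVP (with p functions on hydrogen) in a conductor-like polarizable continuum model of acetonitrile lies 6.5 kcal/mol above the complex of the two partners; S7-C6 measures 2.78 Å (bond order 0.17), C6-Br9 measures 2.19 Å (0.78).

Where does the transition state lie? The transition state is reached at 41% of the stretch of the path in which the bonds change.

And how far have S7-C6 and C6-Br9 come there, on average? At the transition state the two forming and breaking bonds stand, on average, at 40% of their change in bond order; under 40% counts as early and over 60% as late, so it is central; the per cent of the stretch measures something else, the place on the way.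

How high does that transition state stand? The calculation finds a 9.1 kcal/mol barrier in electronic energy above the complex of the two partners at B3LYP-D3(BJ)/ma-def2-SVP (with p functions on hydrogen) in a conductor-like polarizable continuum model of acetonitrile. Right beside it stands a 13.5 kcal/mol barrier in electronic energy above the complex of the two partners at ωB97M-V/def2-TZVP//B3LYP-D3(BJ)/ma-def2-SVP (with p functions on hydrogen) in a conductor-like polarizable continuum model of acetonitrile.

We look once more at S7-C6 and C6-Br9. 76% of the way along the stretch of the path in which the bonds change, the electronic energy at B3LYP-D3(BJ)/ma-def2-SVP (with p functions on hydrogen) in a conductor-like polarizable continuum model of acetonitrile lies 3.3 kcal/mol below the complex of the two partners; S7-C6 measures 2.19 Å (bond order 0.82), C6-Br9 measures 2.74 Å (0.14).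

At 76% of that stretch the path is not yet at its end: the energy there lies 22.7 kcal/mol above the minimum at the product end of the path. Overall the step has a reaction energy of -26.0 kcal/mol in electronic energy between the minima at the two ends of the path at B3LYP-D3(BJ)/ma-def2-SVP (with p functions on hydrogen) in a conductor-like polarizable continuum model of acetonitrile.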